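`CCC[C:2](=[O:3])[CH:10]=[C:4]=[O:5].C[C:1](C(F)(F)F)=[O:6]`

A propyl group on C2, and a methyl group beside a trifluoromethyl group on C1, sit on or next to the reacting atoms in the step drawn as `CCC[C:2](=[O:3])[CH:10]=[C:4]=[O:5].C[C:1](C(F)(F)F)=[O:6]>>CCC[C:2]1=[CH:10][C:4](=[O:5])[O:6][C@:1](C)(C(F)(F)F)[O:3]1`.

The step drawn here, read from left to right, is a [4+2] cycloaddition of an alpha-oxoketene with a carbonyl compound to a 1,3-dioxin-4-one.

What are the two molecules on the left? One is `CCC[C:2](=[O:3])[CH:10]=[C:4]=[O:5]`: its carbonyl carbon C2, double-bonded to O3, is joined to C10, a carbon with one hydrogen, and C10 is double-bonded to the ketene carbon C4, which is double-bonded to O5. The other is `C[C:1](=[O:6])C(F)(F)F`, a ketone whose carbonyl carbon C1 is double-bonded to O6.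

What stands on the right? One molecule, `CCC[C:2]1=[CH:10][C:4](=[O:5])[O:6][C@:1](C)(C(F)(F)F)[O:3]1`. Its six-membered ring runs from C1 through O3, C2, C10, C4 and O6 back to C1.

Which bonds are new? Two bonds form, O3-C1 and C4-O6. Each joins an oxygen of one molecule to a carbon of the other. No link between two atoms is gone altogether.

Which links change their drawn order? C2-C10 rises to a double bond. O3-C2 drops to a single bond, as do C10-C4 and C1-O6.

What sits at the reacting atoms on the product side? With O3 and O6 beside its methyl and trifluoromethyl groups, C1 is a stereocentre, drawn with one configuration. C4 bears O5 as a carbonyl oxygen and O6 as a ring oxygen.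

Electronic energies in the gas phase are used throughout; reaction energies are differences between the separate, relaxed molecules of the two sides; the two levels differ in how the energy is computed, not in the structures: the geometries are those of B3LYP-D3(BJ)/def2-SVP. At B3LYP/def2-SVP this step's reaction energy is -26.7 kcal/mol; at B3LYP-D3(BJ)/def2-SVP it is -33.8 kcal/mol; the shift is -7.1 kcal/mol. For this class (473 counted steps), the shift has a median of -6.1 kcal/mol, eight of ten from -7.6 kcal/mol to -4.3 kcal/mol; this step, one of those counted, lies inside that span. As to a further step of the class, take 6.1 kcal/mol off the value at B3LYP/def2-SVP, and the result estimates that step's reaction energy at B3LYP-D3(BJ)/def2-SVP, usually to within 1.8 kcal/mol (how far that span reaches from its median); such a margin covers the move from one level to the other and says nothing of the error left at the second. This step by the rule: -26.7 kcal/mol less 6.1 kcal/mol comes to -32.8 kcal/mol, where B3LYP-D3(BJ)/def2-SVP gives -33.8 kcal/mol; the two values lie 1.0 kcal/mol apart, inside the margin.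

How often such an estimate holds was counted on some computed cases of the class; for further cases it may hold less often.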